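`C[C:1](=[CH2:7])[CH:4]=[O:2].C1C[CH:3]=[CH:9]1`

Six atoms carry all the change here: O2, C4, C1 and C7 of `C[C:1](=[CH2:7])[CH:4]=[O:2]`, and C3 and C9 of `C1C[CH:3]=[CH:9]1`. At the saddle point these six reacting atoms close into a ring, and the approach is exo.

Reading the drawn structures, the aldehyde oxygen O2 and the methylene end C7 are the two termini of the unsaturated aldehyde. C7-C9 forms and O2-C3 forms. Within the aldehyde, C7-C1 drops to a single bond, C4-O2 drops to a single bond, and C1-C4 rises to a double bond. In the cyclobutene, C9-C3 drops to a single bond. The product `C[C:1]1=[CH:4][O:2][C@@H:3]2CC[C@@H:9]2[CH2:7]1` keeps the four-membered carbocycle and has a new oxygen-containing ring joined to it along C3 and C9, with the methyl group still on C1.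

The saddle point and the minima on both sides were optimised at B3LYP-D3(BJ)/def2-SVP. Every other level named below is a single point on those structures.

How high is the climb from the two free molecules, and what does the step give back? A word on bookkeeping comes in here: energies are given in electronic energy at B3LYP-D3(BJ)/def2-SVP in the gas phase, unless something else is named, and a barrier is counted from the separated molecules. At the geometry's own level the computed climb is a barrier of 17.3 kcal/mol in electronic energy above the separated molecules at B3LYP-D3(BJ)/def2-SVP in the gas phase. Beside it stands a reaction energy of -34.8 kcal/mol in electronic energy between the separate, relaxed molecules of the two sides at B3LYP-D3(BJ)/def2-SVP in the gas phase.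

What does a chemist who quotes this barrier from another level end up quoting? Take the triple-zeta hybrid to begin with. The single points yield a barrier of 18.5 kcal/mol in electronic energy above the separated molecules at PBE0-D3(BJ)/def2-TZVP//B3LYP-D3(BJ)/def2-SVP in the gas phase, along with a reaction energy of -38.0 kcal/mol in electronic energy between the separate, relaxed molecules of the two sides at PBE0-D3(BJ)/def2-TZVP//B3LYP-D3(BJ)/def2-SVP in the gas phase. As for the shift, set against B3LYP-D3(BJ)/def2-SVP, PBE0-D3(BJ)/def2-TZVP//B3LYP-D3(BJ)/def2-SVP raises the barrier, counted from the separated molecules, by 1.3 kcal/mol, both in electronic energy in the gas phase.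

Next come the two levels that share one basis set. One of them returns a barrier of 22.5 kcal/mol in electronic energy above the separated molecules at M06-2X/6-311+G(d,p)//B3LYP-D3(BJ)/def2-SVP in the gas phase. Its value for the whole step is a reaction energy of -35.0 kcal/mol in electronic energy between the separate, relaxed molecules of the two sides at M06-2X/6-311+G(d,p)//B3LYP-D3(BJ)/def2-SVP in the gas phase. Set against B3LYP-D3(BJ)/def2-SVP, M06-2X/6-311+G(d,p)//B3LYP-D3(BJ)/def2-SVP raises the barrier, counted from the separated molecules, by 5.2 kcal/mol, both in electronic energy in the gas phase.

What does the remaining level say about the same saddle point? For the step as a whole it has a reaction energy of -34.0 kcal/mol in electronic energy between the separate, relaxed molecules of the two sides at ωB97X-D/6-311+G(d,p)//B3LYP-D3(BJ)/def2-SVP in the gas phase. The climb comes out as a barrier of 23.3 kcal/mol in electronic energy above the separated molecules at ωB97X-D/6-311+G(d,p)//B3LYP-D3(BJ)/def2-SVP in the gas phase. Set against B3LYP-D3(BJ)/def2-SVP, ωB97X-D/6-311+G(d,p)//B3LYP-D3(BJ)/def2-SVP raises the barrier, counted from the separated molecules, by 6.0 kcal/mol, both in electronic energy in the gas phase.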